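How does this beta-lactam come apart, bond by bond, and how high is its barrier?

Look at the groups on the ring atoms as they are drawn: `COc1ccccc1[C@:3]1(C)[CH2:5][N:2](C)[C:7]1=O>>COc1ccccc1[C:3](C)=[CH2:5].C[N:2]=[C:7]=O`. The step drawn here, read from left to right, is a [2+2] cycloreversion of a beta-lactam to an alkene and an isocyanate.

Let us take the reactant atom by atom. Its four-membered ring is made of C3, C5, N2 and C7. C3 is a quaternary carbon and a stereocentre: it bears a methyl group and an aryl ring with a methoxy group in the ortho position, and its other two bonds belong to the ring, one to C5 and one to C7. C5 is a methylene carbon that links C3 to N2. N2 is the lactam nitrogen: it carries a methyl group and is bonded to C5 and to C7. C7 is the carbonyl carbon, doubly bonded to its oxygen, and it completes the ring through its bonds to N2 and C3.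

Two ring bonds break, C3-C7 and C5-N2, and these two share no atom. The one molecule becomes two. C3-C5 rises to a double bond, which gives the alkene `[CH2:5]=[C:3](C)c1ccccc1OC`: here C3 bears the methyl group and the aryl ring, and C5 is a methylene end. The stereocentre at C3 is gone. N2-C7 rises to a double bond, which gives the isocyanate `C[N:2]=[C:7]=O`: here N2 bears its methyl group, and C7 bears its oxygen through a double bond.

In this class one molecule passes through the saddle point; its barriers here are measured from the reactant at its lowest located minimum, at B3LYP-D3(BJ)/def2-SVP, on that level's own geometries and harmonic frequencies, the gas ideal at 1 atm, 298.15 K. To reach a free energy of activation the electronic barrier is corrected for zero-point energy, for thermal enthalpy and, through minus the temperature times its change, for entropy. A correction of -4.8 kcal/mol leads from this step's barrier of 59.8 kcal/mol in electronic energy to 55.0 kcal/mol in free energy. One molecule keeps its translation and nearly all its rotation: the entropy term alone comes to -1.9 kcal/mol. In the 46 steps counted for this class the median correction is -3.9 kcal/mol, four in five from -4.8 kcal/mol to -2.3 kcal/mol; this step's correction lies at the lower end of that range. On a further step of the class take 3.9 kcal/mol off the electronic barrier and keep a margin of 1.6 kcal/mol: that held in at least four of five counted steps. For this step the median correction gives 55.9 kcal/mol, the computed barrier 55.0 kcal/mol: a gap of 0.9 kcal/mol, inside the margin.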